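In the reaction as drawn, `N#C[C:9]1(C#N)[CH2:5][N:7]1c1ccc(C2CCC2)cc1>>N#C[C-:9](C#N)[N+:7](c1ccc(C2CCC2)cc1)=[CH2:5]`, C9 bears two cyano groups, C5 is a methylene carbon with two hydrogens, and N7 bears a phenyl ring that has a cyclobutyl group at the para position. The small ring of the reactant has three members, two carbons and one nitrogen. In that ring C9 has four neighbours: the two cyano carbons, C5 and N7. C5 has four as well: C9, N7 and its two hydrogens.

On the right of the arrow the small ring is gone. C9 carries a formal negative charge and keeps both cyano groups. N7 carries a formal positive charge and keeps the aryl group. The two formal charges sit on adjacent atoms, and the species as a whole is neutral, as the reactant is. C5 now has N7 as its one neighbour among the heavy atoms. Two changes in bonding can be read from this comparison: C9-C5 breaks, and N7-C5 rises to a double bond. The nitrogen stays joined to C9 on both sides of the arrow, and the phenyl ring and its cyclobutyl group are drawn unchanged.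

As drawn, from left to right, this step is a ring opening of an aziridine to an azomethine ylide.

The drawing gives the bonding at the two ends of the step and carries no energy, no distance and no bond order. Several definite questions therefore remain open, and the drawing answers none of them. In how many stages do the bonds change along the path? Where on that path does the transition state lie? How high is the barrier, and what does it come to at a second level of theory? Where does the product end lie in energy relative to the reactant end?

What follows is electronic energy at B3LYP-D3(BJ)/def2-SVP in the gas phase wherever nothing else is named, with each barrier counted from the minimum at the reactant end of the path. Bond orders are Wiberg bond orders in the IAO basis.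

On the climb, the thing to look at in the molecule is the distance between C9 and C5, with the bond order that goes with it. At 26% of the stretch of the path in which the bonds change the electronic energy at B3LYP-D3(BJ)/def2-SVP in the gas phase is 15.6 kcal/mol above the minimum at the reactant end of the path, with C9-C5 at 1.74 Å (bond order 0.78).

The next matter is the course of the bond changes over the stretch as a whole. For the question of stages, along the path the bonds change in one stage. At what place in the stretch does the breaking ring bond reach the midpoint of its change? C9-C5 reaches half of its change at 58% of the stretch of the path in which the bonds change.

Attention can now turn to the saddle point itself. The transition state comes at 63% of that stretch. How far has the ring bond between C9 and C5 come at that place? At 63% of the stretch of the path in which the bonds change the electronic energy at B3LYP-D3(BJ)/def2-SVP in the gas phase is 24.1 kcal/mol above the minimum at the reactant end of the path, with C9-C5 at 2.00 Å (bond order 0.52). At 63% of that stretch the path is not yet at its end: the energy there lies 26.2 kcal/mol above the minimum at the product end of the path. The step as a whole has a reaction energy of -2.1 kcal/mol in electronic energy between the minima at the two ends of the path at B3LYP-D3(BJ)/def2-SVP in the gas phase.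

How is the transition state placed when the bonds themselves serve as the measure? Judged by how far the bond changes have come, the transition state is central.

And how high is the barrier? The calculation places on this step a barrier in electronic energy above the minimum at the reactant end of the path at B3LYP-D3(BJ)/def2-SVP in the gas phase that comes to 24.1 kcal/mol. Beside that figure stands a barrier in electronic energy above the minimum at the reactant end of the path at ωB97M-V/def2-TZVP//B3LYP-D3(BJ)/def2-SVP in the gas phase that comes to 32.1 kcal/mol. This step's reaction energy is better taken from ωB97M-V/def2-TZVP, which on the same geometries gives +5.9 kcal/mol. In electronic energy the step is therefore uphill, not downhill.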